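How high is the barrier for `C/[N:3]=[CH:8]/N.C[CH2:5]O>>C[NH:3][CH:8](N)[CH:5](C)O`, and how close can a reading of the structures alone come?

Let us start with a forecaster who could see those structures and the list of bonds that change, and who could see no number from the calculation. Partner A is `C[CH2:5]O`, which bears C5 and H5, and partner B is `C/[N:3]=[CH:8]/N`, which bears N3 and C8. Read the drawing with me. C5 of partner A bears the hydroxyl group, a methyl group and H5, and C8 of partner B bears the amino group and is doubly bonded to N3, which carries a methyl group. Across the arrow, C5-C8 forms, H5-N3 forms, C5-H5 breaks and C8-N3 drops to a single bond. The reacting atoms C5, H5, N3 and C8 make a ring of four atoms at the transition state.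

The forecaster reasoned that this four-center addition would have no six-electron loop to help it. It judged the carbon-hydrogen bond to be strong and weakly polarized, so it expected a barrier above anything in pericyclic chemistry with a proper cyclic transition state. It reasoned that the hydroxyl group on C5 would ease the transfer a little, and it thought that the groups on the double bond would make N3 a willing acceptor for H5. It argued that the amino group would also make C8 less electrophilic, which should resist attack by C5. The forecaster pictured H5 roughly midway between C5 and N3. It expected C5-H5 to be stretched well beyond its normal length, and H5-N3 should still be somewhat long. The forecaster concluded that the transition state would be central.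

Now we leave the forecast and open the calculation. In it, along the path the bonds change in one stage, and the saddle point on that path has a single imaginary frequency of 2143i cm-1. Inside that mode, C5-H5 makes up 56% of the stretching of the three forming and breaking bonds in the imaginary mode, and H5-N3 makes up 44% of the stretching of the three forming and breaking bonds in the imaginary mode.

Next we ask what the climb costs. What follows is electronic energy at M06-2X/def2-TZVP on geometries from B3LYP-D3(BJ)/def2-SVP in the gas phase wherever nothing else is named, with each barrier counted from the separated molecules. Split between the partners and their contact, the 43.0 kcal/mol of electronic energy to distort partner A, the 19.4 kcal/mol of electronic energy to distort partner B and the electronic interaction energy of 18.0 kcal/mol between them add up to the barrier of 80.4 kcal/mol in electronic energy above the separated molecules at B3LYP-D3(BJ)/def2-SVP in the gas phase. Across the three levels, the barrier in electronic energy above the separated molecules in the gas phase, always with the saddle point and the minima on both sides as optimised at B3LYP-D3(BJ)/def2-SVP, comes to 80.4 kcal/mol at B3LYP-D3(BJ)/def2-SVP, 84.9 kcal/mol at ωB97M-V/def2-TZVP and 84.7 kcal/mol at M06-2X/def2-TZVP. The blind forecast of 58.0 kcal/mol for the barrier in electronic energy above the separated molecules at M06-2X/def2-TZVP//B3LYP-D3(BJ)/def2-SVP in the gas phase lies 26.7 kcal/mol under the calculated value.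

Let us move to the geometry, one bond at a time. The bond that breaks begins with C5-H5 at 1.11 Å at the reactant end of the path and arrives at C5-H5 at 1.53 Å at the transition state. The forecast of 1.45 Å for C5-H5 is 0.08 Å shorter than the calculated value and counts as a hit. Turn to the other side of the hydrogen. The path finishes with H5-N3 at 1.02 Å at the product end of the path, and the saddle point has H5-N3 at 1.36 Å at the transition state. The forecast of 1.30 Å for H5-N3 is 0.06 Å shorter than the calculated value and counts as a hit. The carbon-carbon bond, for its part, stands with C5-C8 at 2.16 Å on the way to C5-C8 at 1.55 Å at the product end of the path.

Two terms need fixing for what comes next: bond orders are Wiberg bond orders in the IAO basis and charges are IAO charges, at B3LYP-D3(BJ)/def2-SVP. The saddle point has C5-C8 with a bond order of 0.34 at the transition state, H5-N3 with a bond order of 0.30 and C5-H5 with a bond order of 0.21. Measured against the ends of the path, C5-H5 has covered 77% of the way to its product bond order, while C5-C8 has covered 36% of the way to its product bond order. For the new bond to hydrogen, H5-N3 has covered 33% of the way to its product bond order. Over all three, the three forming and breaking bonds have made 48% of their change in bond order on average. The blind forecast that the transition state would be central holds: the transition state is central.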